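Two groups flank the reacting atoms in `N#C[C:9](=[CH2:8])[CH-:5][N+:6]#[C:1]c1cccc(C(F)(F)F)c1>>N#C[C:9]1=[CH:5][N:6]=[C:1](c2cccc(C(F)(F)F)c2)[CH2:8]1`: C1 carries a phenyl ring with a trifluoromethyl group meta to the point of attachment, and C9 carries a cyano group. The step drawn here, read from left to right, is a 1,5-electrocyclisation of a C-vinyl nitrile ylide. The reactant is built on an open chain of five heavy atoms, running C8, C9, C5, N6, C1. C5 bears one hydrogen and the formal negative charge, and it is bonded to N6, which bears the formal positive charge and is joined to C1 by a triple bond. C9 is bonded to C5 and to the carbon of the cyano group, and a double bond joins it to C8, a methylene end with two hydrogens. At the two ends of this chain stand C1 and C8, the atoms that must meet for the ring to close. One new bond, C1-C8, forms. C9-C8 drops to a single bond and C5-C9 rises to a double bond. C1-N6 is drawn triple in the reactant and double in the product. The product is a neutral five-membered ring that contains one nitrogen, in which C8 is a ring methylene and C1 bears the aryl ring, N6 and C8. Both barriers are electronic energies in the gas phase, counted from the reactant at its lowest located minimum, on geometries from B3LYP-D3(BJ)/def2-SVP. At B3LYP-D3(BJ)/def2-SVP this step's barrier is 10.8 kcal/mol, at B3LYP-D3(BJ)/def2-TZVP 10.2 kcal/mol: a move by -0.6 kcal/mol. In its class, 145 steps computed alike, the same change comes to -0.6 kcal/mol in the median and to between -1.0 kcal/mol and -0.4 kcal/mol in eight of ten: this step lies inside that span. On a next step computed alike the B3LYP-D3(BJ)/def2-SVP barrier and the class's median together estimate the barrier that B3LYP-D3(BJ)/def2-TZVP would give, allowance 0.4 kcal/mol: of the steps counted, eight of ten or more bear that out. Left as it stands, this step's 10.8 kcal/mol at B3LYP-D3(BJ)/def2-SVP lies 0.6 kcal/mol from its barrier at B3LYP-D3(BJ)/def2-TZVP; the class's median added gives a sum of 10.2 kcal/mol, 0.0 kcal/mol away: within the allowance. This step is one of the 145 steps counted.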